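`COc1cccc([S@:3](=O)[O:2][C:5](C)(C)[C:6]#[CH:4])c1`

A: The ring of five reacting atoms at the saddle point runs through S3, O2, C5, C6 and C4, in this step: `COc1cccc([S@:3](=O)[O:2][C:5](C)(C)[C:6]#[CH:4])c1>>COc1cccc([S:3](=O)([CH:4]=[C:6]=[C:5](C)C)=[O:2])c1`.

B: What do the two structures demand of those atoms?

A: In the reactant, O2 links S3 to C5, and C4 is the alkyne end that carries a hydrogen. In the product, C4 is bonded to S3 and the link to C5 is gone. So C4-S3 forms and C5-O2 breaks. O2-S3 rises to a double bond, C6-C5 rises to a double bond, and the drawn triple bond C4-C6 ends as a double bond.

B: And the name for it?

A: As drawn, from left to right, this step is a [2,3] rearrangement of a propargyl sulfinate to an allenyl sulfone.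

B: Where was the saddle point located?

A: The saddle point and the minima on both sides were optimised at B3LYP-D3(BJ)/def2-SVP. Every other level is a single point on those geometries. Unless something else is named, barriers are counted from the reactant at its lowest located minimum and given in electronic energy, in the gas phase, at B3LYP-D3(BJ)/def2-SVP.

B: How high is the saddle point, then?

A: The calculation gives a barrier of 30.0 kcal/mol in electronic energy above the reactant at its lowest located minimum at B3LYP-D3(BJ)/def2-SVP in the gas phase. The two ends of the path are separated by a -2.5 kcal/mol reaction energy in electronic energy between the reactant and the product, each at its lowest located minimum at B3LYP-D3(BJ)/def2-SVP in the gas phase.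

B: How far do these numbers differ from level to level? Take M06-2X/6-31G(d).

A: Here the saddle point carries a barrier of 35.4 kcal/mol in electronic energy above the reactant at its lowest located minimum at M06-2X/6-31G(d)//B3LYP-D3(BJ)/def2-SVP in the gas phase. The ends of the path come with a -2.7 kcal/mol reaction energy in electronic energy between the reactant and the product, each at its lowest located minimum at M06-2X/6-31G(d)//B3LYP-D3(BJ)/def2-SVP in the gas phase. In electronic energy in the gas phase, the change from B3LYP-D3(BJ)/def2-SVP to M06-2X/6-31G(d)//B3LYP-D3(BJ)/def2-SVP raises the barrier, counted from the reactant at its lowest located minimum, by 5.4 kcal/mol.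

B: And with M06-2X/def2-TZVP?

A: On the same geometries the calculation yields a barrier of 31.8 kcal/mol in electronic energy above the reactant at its lowest located minimum at M06-2X/def2-TZVP//B3LYP-D3(BJ)/def2-SVP in the gas phase. For the two ends it yields a -11.4 kcal/mol reaction energy in electronic energy between the reactant and the product, each at its lowest located minimum at M06-2X/def2-TZVP//B3LYP-D3(BJ)/def2-SVP in the gas phase. In electronic energy in the gas phase, the change from B3LYP-D3(BJ)/def2-SVP to M06-2X/def2-TZVP//B3LYP-D3(BJ)/def2-SVP raises the barrier, counted from the reactant at its lowest located minimum, by 1.8 kcal/mol.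

B: What about ωB97M-V/def2-TZVP?

A: That calculation has a barrier of 30.2 kcal/mol in electronic energy above the reactant at its lowest located minimum at ωB97M-V/def2-TZVP//B3LYP-D3(BJ)/def2-SVP in the gas phase. Its two ends show a -13.8 kcal/mol reaction energy in electronic energy between the reactant and the product, each at its lowest located minimum at ωB97M-V/def2-TZVP//B3LYP-D3(BJ)/def2-SVP in the gas phase. In electronic energy in the gas phase, the change from B3LYP-D3(BJ)/def2-SVP to ωB97M-V/def2-TZVP//B3LYP-D3(BJ)/def2-SVP moves the barrier, counted from the reactant at its lowest located minimum, by 0.2 kcal/mol: the two values count as about the same.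

B: That leaves ωB97X-D/6-311+G(d,p).

A: There the saddle point stands at a barrier of 33.2 kcal/mol in electronic energy above the reactant at its lowest located minimum at ωB97X-D/6-311+G(d,p)//B3LYP-D3(BJ)/def2-SVP in the gas phase. The ends of the path come with a -6.2 kcal/mol reaction energy in electronic energy between the reactant and the product, each at its lowest located minimum at ωB97X-D/6-311+G(d,p)//B3LYP-D3(BJ)/def2-SVP in the gas phase. In electronic energy in the gas phase, the change from B3LYP-D3(BJ)/def2-SVP to ωB97X-D/6-311+G(d,p)//B3LYP-D3(BJ)/def2-SVP raises the barrier, counted from the reactant at its lowest located minimum, by 3.2 kcal/mol.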